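`Cl[C:2]([CH:6]=[C:9]=[O:7])=[O:5].COC(OC)[C:8](C)=[O:3]>>COC(OC)[C@@:8]1(C)[O:5][C:2](Cl)=[CH:6][C:9](=[O:7])[O:3]1`

`C[C:2](=[O:5])[CH:6]=[C:9]=[O:7].COC(OC)[C:8](C)=[O:3]>>COC(OC)[C@:8]1(C)[O:5][C:2](C)=[CH:6][C:9](=[O:7])[O:3]1`

One class holds both reactions shown: taken from left to right as drawn, either one is a [4+2] cycloaddition of an alpha-oxoketene with a carbonyl compound to a 1,3-dioxin-4-one.

The single change between the two: the chloro member has a chlorine atom on C2, the methyl member a methyl group there. Left-hand side of each: two molecules. One is the alpha-oxoketene, where C2 is double-bonded to O5 and joined to C6, C6 is double-bonded to C9, and C9 is double-bonded to O7. The other is the same carbonyl compound in both members: C8, double-bonded to O3, bears a methyl group and a dimethoxymethyl group. Right-hand side of each: one molecule with a six-membered ring. Its ring atoms are C8, O5, C2, C6, C9 and O3, and O7 stays outside the ring on C9. Two bonds form, O5-C8 and C9-O3. C2-C6 rises to a double bond. O5-C2, C6-C9 and C8-O3 each drop to a single bond. No pair of bonded atoms comes apart. The group that differs stands on C2 on both sides: on the left-hand side in the alpha-oxoketene, on the right-hand side on a ring atom. So it sits directly on an atom whose bonds change, and C2 is next to O5, the atom that gains the new bond to C8.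

The four numbers rest on the structures optimised at B3LYP-D3(BJ)/def2-SVP; which member has the lower, that is the more negative, reaction energy is said only for differences above 1.0 kcal/mol; a reaction energy is, for both members, the difference between the separate, relaxed molecules of the two sides, left-hand side subtracted from right-hand side; gas phase and electronic energy are common to the four reaction energies.

At B3LYP/def2-SVP the chloro member shows a reaction energy of -13.5 kcal/mol, the methyl member one of -25.7 kcal/mol: a difference of 12.2 kcal/mol, and the methyl member lies lower.

The reaction energies at B3LYP-D3(BJ)/def2-SVP are -21.1 kcal/mol (the chloro member) and -32.7 kcal/mol (the methyl member); the two differ by 11.6 kcal/mol, with the methyl member the lower.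

Run the methyl member's reaction forwards and the chloro member's backwards, on paper: the energy of that exchange is the methyl member's reaction energy less the chloro member's.

As the level changes, the chloro member's reaction energy shifts by -7.6 kcal/mol, the methyl member's by -7.0 kcal/mol; the difference between the two changes by 0.6 kcal/mol, from -12.2 kcal/mol to -11.6 kcal/mol.

In this class, where 824 pairs of 468 reactions are counted, one reaction energy shifts by 5.6 kcal/mol and a pair's difference by 0.5 kcal/mol (median sizes); in eight pairs out of ten the difference changes by 1.1 kcal/mol at most; a lower member can be named at B3LYP/def2-SVP in 568 pairs: at B3LYP-D3(BJ)/def2-SVP the same member is lower in 499, the other in 1, and the call is too close in 68; this pair is part of that count.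

For one more pair from the class, the difference at B3LYP-D3(BJ)/def2-SVP can be put equal to the one at B3LYP/def2-SVP, a rule that is off by 1.1 kcal/mol or less eight times out of ten; the lower member stays the lower in 499 of 568 pairs that can be ranked; one reaction energy alone shifts by 5.6 kcal/mol in the median, at least double the 0.5 kcal/mol of a difference; whether either level is right in itself, these counts do not say.

For this pair the rule is off by 0.6 kcal/mol, a miss within the 1.1 kcal/mol that covers eight pairs in ten; at B3LYP/def2-SVP as at B3LYP-D3(BJ)/def2-SVP, the lower reaction energy belongs to the methyl member.

How often such an estimate holds was counted on some computed cases of the class; for further cases it may hold less often.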